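`CC[C:3]#[N+:9][O-:4].C[C:6]([N+](=O)[O-])=[CH2:2]`

Five atoms make up the ring in which the bonds change: C3, N9 and O4 from one partner, C6 and C2 from the other. The step as drawn is `CC[C:3]#[N+:9][O-:4].C[C:6]([N+](=O)[O-])=[CH2:2]>>CC[C:3]1=[N:9][O:4][C@@:6](C)([N+](=O)[O-])[CH2:2]1`. The step drawn here, read from left to right, is a 1,3-dipolar cycloaddition of a nitrile oxide to an alkene. The nitrile oxide, `CC[C:3]#[N+:9][O-:4]`, has C3 joined to N9 by a triple bond and to an ethyl group; N9 carries a positive formal charge and is bonded to O4, which carries a negative one. The alkene, `C[C:6]([N+](=O)[O-])=[CH2:2]`, has a double bond between C6 and C2: C2 is a methylene end, and C6 bears a methyl group and a nitro group. Each partner brings two end atoms to the new ring: C3 and O4 are the termini of the nitrile oxide, C2 and C6 those of the alkene. In the drawn product, `CC[C:3]1=[N:9][O:4][C@@:6](C)([N+](=O)[O-])[CH2:2]1`, C3 is bonded to C2 and O4 to C6, which closes the ring; N9 and O4 carry no formal charge there. The ethyl group stays on C3, and C6 keeps its methyl and nitro groups.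

Two bonds form, C3-C2 and O4-C6. C3-C2 joins the ethyl-bearing carbon to the methylene end. O4-C6 joins the oxygen to the carbon with the methyl and nitro groups. C2-C6 drops to a single bond. C3-N9 is drawn triple on the left and double on the right, and N9-O4 is drawn single on both sides. The drawing leaves the energies and the sequence along the path open.

Energies are given in electronic energy at B3LYP-D3(BJ)/def2-SVP in the gas phase and a barrier is counted from the complex of the two partners, unless something else is named. By bond order is meant the Wiberg bond order in the IAO basis. The pairs to look at are C3 with C2 and O4 with C6. 1% into the stretch of the path in which the bonds change, the electronic energy at B3LYP-D3(BJ)/def2-SVP in the gas phase stands at 10.3 kcal/mol above the complex of the two partners; C3-C2 is 2.56 Å long (bond order 0.06), O4-C6 is 2.66 Å long (0.04).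

Where does the transition state lie? The transition state comes at 32% of the stretch of the path in which the bonds change. How high does it stand? The calculation finds a barrier that comes to 16.2 kcal/mol in electronic energy above the complex of the two partners at B3LYP-D3(BJ)/def2-SVP in the gas phase. Beside it stands a barrier that comes to 18.0 kcal/mol in electronic energy above the complex of the two partners at ωB97M-V/def2-TZVP//B3LYP-D3(BJ)/def2-SVP in the gas phase. How far have the two forming bonds come at that saddle point? At the transition state the two forming bonds stand, on average, at 26% of their change in bond order; under 40% counts as early and over 60% as late, so it is early; the per cent of the stretch measures something else, the place on the way.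

Do C3-C2 and O4-C6 change together or one after the other? Along the path C3-C2 changes before O4-C6. In the computed path, C3-C2 has made half of its change by 42% of the stretch of the path in which the bonds change, and O4-C6 has made half of its change by 62% of that stretch. The path has a single stage.

The bonds to look at again are C3-C2 and O4-C6. 99% into the stretch of the path in which the bonds change, the electronic energy at B3LYP-D3(BJ)/def2-SVP in the gas phase stands at 29.3 kcal/mol below the complex of the two partners; C3-C2 is 1.53 Å long (bond order 0.98), O4-C6 is 1.55 Å long (0.87). The point at 99% of that stretch is not the path's end: its energy stands 4.8 kcal/mol above the minimum at the product end of the path. The step has a reaction energy that comes to -34.1 kcal/mol in electronic energy between the minima at the two ends of the path at B3LYP-D3(BJ)/def2-SVP in the gas phase. B3LYP-D3(BJ)/def2-SVP puts this step's reaction energy too high: on the same geometries ωB97M-V/def2-TZVP gives -43.9 kcal/mol.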